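`FC(F)[C:9]#[N+:5][S-:1].C/[CH:4]=[N:2]/c1ccc(F)cc1`

Here is your step, and note straight away the groups on its reacting atoms, a difluoromethyl group on C9, a methyl group on C4 and a para-fluorophenyl ring on N2: `FC(F)[C:9]#[N+:5][S-:1].C/[CH:4]=[N:2]/c1ccc(F)cc1>>C[C@@H:4]1[C:9](C(F)F)=[N:5][S:1][N:2]1c1ccc(F)cc1`. As drawn, from left to right, this step is a 1,3-dipolar cycloaddition of a nitrile sulfide to an imine. This way round is one of two ways in which these two partners could add; calculation alone does not settle which way such partners take in an experiment.

What are the two molecules on the left? The nitrile sulfide is a chain of three atoms, C9, N5 and S1, with a triple bond between C9 and N5, a formal plus charge on N5 and a formal minus charge on S1. The imine has a double bond between C4 and N2; C4 carries one hydrogen beside its methyl group, and the ring on N2 has its fluorine para to that nitrogen.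

And the right-hand side? There you have one molecule, a five-membered ring holding one sulfur, two nitrogens and two carbons. Three ring atoms come from the nitrile sulfide and two from the imine.

Which bonds are new? C9-C4 forms, joining the carbon end of the nitrile sulfide to the imine carbon. S1-N2 forms, joining its sulfur end to the imine nitrogen.

Which bonds are gone? None of the drawn connections is gone. C4-N2 drops to a single bond, and C9-N5 is triple on the left and double in the ring.

What of the charges? The product is drawn with no formal charges.

What sits at the reacting atoms now? C4 is drawn as a stereocentre, carrying its hydrogen, its methyl group, C9 and N2. N2 has three single bonds, to C4, to S1 and to its ring of the fluorophenyl group.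

Only the level of the energy changes: the geometries are those of B3LYP-D3(BJ)/def2-SVP; the comparison is of electronic energies in the gas phase; a reaction energy is the difference between the separate, relaxed molecules of the two sides. At B3LYP-D3(BJ)/def2-SVP this step's reaction energy is -35.2 kcal/mol; at B3LYP-D3(BJ)/def2-TZVP it is -31.7 kcal/mol; that is a shift of +3.5 kcal/mol. In this class, with 69 steps counted, the median shift is +5.1 kcal/mol, with eight of ten between +3.6 kcal/mol and +6.6 kcal/mol; not among those counted, this step lies under that span. For a further step of this class, its reaction energy at B3LYP-D3(BJ)/def2-SVP plus 5.1 kcal/mol stands for the one at B3LYP-D3(BJ)/def2-TZVP, give or take 1.5 kcal/mol (how far the span above reaches from its median); the margin is on the shift between the two levels alone, not on how accurate either level is. For this step the rule yields -35.2 kcal/mol plus 5.1 kcal/mol, that is -30.1 kcal/mol, where B3LYP-D3(BJ)/def2-TZVP gives -31.7 kcal/mol, 1.6 kcal/mol away, outside the margin. On the same geometries the more reliable ωB97M-V/def2-TZVP gives this step a reaction energy of -43.8 kcal/mol.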